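`C[C:3](C)([C:7]#[CH:2])[O:6][S@:8](=O)C1CC1>>C[C:3](C)=[C:7]=[CH:2][S@@:8](=O)(C1CC1)=[O:6]`

`C[C:3](C)([C:7]#[CH:2])[O:6][S@@:8](=O)C(F)(F)F>>C[C:3](C)=[C:7]=[CH:2][S@:8](=O)(C(F)(F)F)=[O:6]`

Each of the two reactions drawn here, read from left to right, is a [2,3] rearrangement of a propargyl sulfinate to an allenyl sulfone.

Both reactions start from the same framework. The saturated carbon C3 carries two methyl groups, the alkyne carbon C7 and the oxygen O6. C7 is triple-bonded to C2, the chain end, which carries a hydrogen. O6 links C3 to the sulfur S8, which also holds a doubly bonded oxygen and one carbon group. In both reactions, C2-S8 forms and C3-O6 breaks. C7-C3 rises to a double bond, O6-S8 rises to a double bond, and C2-C7 drops to a double bond. At the transition state, the reacting atoms C2, C7, C3, O6 and S8 form a ring of five atoms. The one group that is changed is the carbon group on S8: a cyclopropyl ring of three carbons in the cyclopropyl member, and a carbon bearing three fluorines in the trifluoromethyl member. This group is bonded directly to S8, an atom that gains a bond, and stands outside the ring of reacting atoms. Each product is an allene, with C7 at the centre of its two double bonds. In each product, S8 is bonded to C2 and holds two doubly bonded oxygens.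

Both kinds of energy rest on the geometries computed at B3LYP-D3(BJ)/def2-SVP, and the harmonic frequencies are computed there too; no lower barrier is named where the two lie within 1.0 kcal/mol; the two barriers have the same kind of zero: the reactant at its lowest located minimum; the level and the medium stay the same throughout: B3LYP-D3(BJ)/def2-SVP, in the gas phase; to get the zero-point-corrected energy, the harmonic vibrations' zero-point energy is added to the electronic energy. The cyclopropyl member's barrier stands at 31.4 kcal/mol and the trifluoromethyl member's at 29.1 kcal/mol in electronic energy; the gap is 2.3 kcal/mol, and the lower barrier is the trifluoromethyl member's. In the zero-point-corrected energy the barrier is 30.3 kcal/mol for the cyclopropyl member and 27.8 kcal/mol for the trifluoromethyl member, a gap of 2.5 kcal/mol with the trifluoromethyl member as the lower. The change from electronic energy to the zero-point-corrected energy moves the cyclopropyl member's barrier by -1.1 kcal/mol and the trifluoromethyl member's by -1.3 kcal/mol; the trifluoromethyl member's barrier less the cyclopropyl member's makes a gap of -2.3 kcal/mol before the change and of -2.5 kcal/mol after, a move of 0.2 kcal/mol. Among 39 counted pairs that 33 reactions of the class form, 0.7 kcal/mol is the median size of a barrier's move and 0.1 kcal/mol that of a gap's; eight of ten gaps move by 0.8 kcal/mol or less; 13 of the pairs have a gap that is called in electronic energy: in the zero-point-corrected energy the order is kept in 12 of these, turned round in none and too close to call in 1; this pair is one of those counted. As for a further pair of this class, what the gap is in electronic energy serves as the estimate in the zero-point-corrected energy, and eight of ten stay within 0.8 kcal/mol of that; a barrier by itself moves by 0.7 kcal/mol in the median, at least twice as far as a gap (0.1 kcal/mol); how true the harmonic treatment is lies outside these numbers. Worked on this pair: a move of 0.2 kcal/mol, within the allowance of 0.8 kcal/mol; the order of the two holds, with the trifluoromethyl member the lower in electronic energy as in the zero-point-corrected energy.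

How often such an estimate holds was counted on some computed cases of the class; for further cases it may hold less often.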